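`Fc1ccc([C:6]#[N+:8][CH2-:9])cc1.CN(C)C(=O)[C:3]#[CH:7]`

Bonds to make and break, by label: start from C6-C7 and C9-C3 in `Fc1ccc([C:6]#[N+:8][CH2-:9])cc1.CN(C)C(=O)[C:3]#[CH:7]>>CN(C)C(=O)[C:3]1=[CH:7][C:6](c2ccc(F)cc2)=[N:8][CH2:9]1`. As drawn, from left to right, this step is a 1,3-dipolar cycloaddition of a nitrile ylide to an alkyne.

Left side, the ylide: a chain of three atoms, C6, N8 and C9. C6 is triple-bonded to N8 and carries a para-fluorophenyl ring. N8 has the formal plus charge. C9 is a methylene end with the formal minus charge, singly bonded to N8. Left side, the alkyne: terminal, with C7-C3 as its triple bond. C7 carries one hydrogen, and C3 carries the carbonyl carbon of the dimethylamide group.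

Right side: one neutral molecule, a five-membered ring of four carbons and one nitrogen, with the dimethylamide group and the fluorophenyl ring as its two substituents.

New on the product side, note these two: C6-C7 joins the aryl-bearing carbon of the ylide to the hydrogen-bearing alkyne carbon, and C9-C3 joins the methylene end to the amide-bearing alkyne carbon. No bond breaks outright as drawn. What goes is one bond's worth from each of two triple bonds: C7-C3 is a double bond in the product, and the carbon-nitrogen triple bond of the ylide is a double bond in the ring. C9 now sits between N8 and C3 with two hydrogens and no formal charge. N8 has lost its formal charge as well.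

A reaction energy is the difference between the separate, relaxed molecules of the two sides; the geometries come from B3LYP-D3(BJ)/def2-SVP and stay the same at both levels; electronic energies in the gas phase are used throughout. From B3LYP/def2-SVP to B3LYP-D3(BJ)/def2-SVP this step's reaction energy goes from -87.8 kcal/mol to -95.0 kcal/mol: the reaction energy shifts by -7.2 kcal/mol. In this class, with 296 steps counted, the shift has its median at -7.3 kcal/mol; -9.4 kcal/mol to -5.8 kcal/mol holds eight of ten; this step is among those counted and lies inside that span. For a further step of this class, the estimate of the reaction energy at B3LYP-D3(BJ)/def2-SVP is the value at B3LYP/def2-SVP less 7.3 kcal/mol, give or take 2.1 kcal/mol, that span's farthest reach from its median; the margin tells how well the one level can stand in for the other in this class, not how accurate either is. On this step: -87.8 kcal/mol less 7.3 kcal/mol gives -95.1 kcal/mol, where B3LYP-D3(BJ)/def2-SVP gives -95.0 kcal/mol; 0.1 kcal/mol apart, inside the margin.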